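How high is the barrier of the step below, and how far does that number differ from level to level of theory?

The step is `C[N+:7]([C-:5](C1CC1)[CH:2]=[CH2:8])=[CH2:9]>>C[N:7]1[C:5](C2CC2)=[CH:2][CH2:8][CH2:9]1`. On the left, N7 bears a formal plus charge, carries a methyl group and is doubly bonded to C9, a methylene end. Its neighbour C5 bears a formal minus charge and holds a cyclopropyl group and a vinyl group made of C2 and C8, with C8 as the second methylene end. The chain C9, N7, C5, C2, C8 thus has a methylene group at each terminus, and these two termini are the atoms that meet.

The step drawn here, read from left to right, is a 1,5-electrocyclisation of a C-vinyl azomethine ylide.

C9-C8 forms. C5-C2 rises to a double bond, N7-C9 drops to a single bond and C2-C8 drops to a single bond. The methyl group stays on N7 and the cyclopropyl group stays on C5. The product has a five-membered ring of N7, C5, C2, C8 and C9, and it carries no formal charges.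

The saddle point of this step and the minima on both sides were optimised at B3LYP-D3(BJ)/def2-SVP, and every other level named below is a single point on those geometries. What does each of those levels do to the barrier, and how high is the barrier at each? The level is B3LYP-D3(BJ)/def2-SVP in the gas phase and the energies are given in electronic energy, unless something else is named; a barrier is counted from the reactant at its lowest located minimum.

Three other levels need answering for, and the shifts come ahead of the barriers. The level whose name differs only in its dispersion suffix comes up for inspection to begin with.

For this saddle point, set against B3LYP-D3(BJ)/def2-SVP, B3LYP/def2-SVP//B3LYP-D3(BJ)/def2-SVP moves the barrier, counted from the reactant at its lowest located minimum, by 0.1 kcal/mol, which counts as about the same, both in electronic energy in the gas phase.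

A second functional on the same basis set is next.

In the calculation, set against B3LYP-D3(BJ)/def2-SVP, PBE0-D3(BJ)/def2-SVP//B3LYP-D3(BJ)/def2-SVP moves the barrier, counted from the reactant at its lowest located minimum, by 0.9 kcal/mol, which counts as about the same, both in electronic energy in the gas phase.

Then functional and basis set both change.

Here, set against B3LYP-D3(BJ)/def2-SVP, M06-2X/6-311+G(d,p)//B3LYP-D3(BJ)/def2-SVP moves the barrier, counted from the reactant at its lowest located minimum, by 0.8 kcal/mol, which counts as about the same, both in electronic energy in the gas phase.

Now the barriers themselves. The climb from the open structure to the saddle point comes out as a barrier of 12.7 kcal/mol in electronic energy above the reactant at its lowest located minimum at B3LYP-D3(BJ)/def2-SVP in the gas phase. Taking the levels in the same order, the calculation gives a barrier of 12.8 kcal/mol in electronic energy above the reactant at its lowest located minimum at B3LYP/def2-SVP//B3LYP-D3(BJ)/def2-SVP in the gas phase. Next stands a barrier of 11.8 kcal/mol in electronic energy above the reactant at its lowest located minimum at PBE0-D3(BJ)/def2-SVP//B3LYP-D3(BJ)/def2-SVP in the gas phase. The series closes with a barrier of 13.5 kcal/mol in electronic energy above the reactant at its lowest located minimum at M06-2X/6-311+G(d,p)//B3LYP-D3(BJ)/def2-SVP in the gas phase.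

What separates the open structure from the ring at the two ends of the step? The computed answer is a reaction energy of -38.6 kcal/mol in electronic energy between the separate, relaxed molecules of the two sides at B3LYP-D3(BJ)/def2-SVP in the gas phase. In the same order of levels comes a reaction energy of -39.2 kcal/mol in electronic energy between the separate, relaxed molecules of the two sides at B3LYP/def2-SVP//B3LYP-D3(BJ)/def2-SVP in the gas phase. After it stands a reaction energy of -44.5 kcal/mol in electronic energy between the separate, relaxed molecules of the two sides at PBE0-D3(BJ)/def2-SVP//B3LYP-D3(BJ)/def2-SVP in the gas phase. The remaining level has a reaction energy of -42.4 kcal/mol in electronic energy between the separate, relaxed molecules of the two sides at M06-2X/6-311+G(d,p)//B3LYP-D3(BJ)/def2-SVP in the gas phase.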